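The question: in the step `[NH:5]=[CH2:8].CC(C)[CH:7]([NH2:1])[CH2:9]O>>O[CH2:9][CH2:8][NH2:5].[H]/[N:1]=[CH:7]\C(C)C`, which bonds change, and where does the barrier of this step stand among its class? Two bonds have to be made, C9-C8 and N5-H1, and two have to be broken, C7-C9 and N1-H1; C7-N1 rises to a double bond and C8-N5 drops to a single bond. Steps of two public data sets, computed anew, with the same pattern of forming, breaking and order-changing bonds between the same elements make up its class.

One reactant, `[CH2:8]=[NH:5]`, is methanimine: C8 is a methylene carbon, double-bonded to N5, and N5 bears one hydrogen. The other, `CC(C)[CH:7]([NH2:1])[CH2:9]O`, is valinol, an amino alcohol. Its C7 has four neighbours: a hydrogen, an isopropyl group, the amino nitrogen N1 and the hydroxymethyl carbon C9. N1 bears two hydrogens, one of them H1, and C9 bears two hydrogens and the hydroxyl group. As drawn, C7-C9, N1-H1 and C7-N1 are single bonds of the amino alcohol, and C8-N5 is the one double bond among the reacting atoms. All species are drawn neutral, and none contains a ring.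

The hydroxymethyl group changes partner: C7-C9 breaks and C9-C8 forms, so C9, with its two hydrogens and its hydroxyl group, passes from the amino alcohol to the imine carbon. H1 goes the same way, from N1 to N5. The hydrogen and the isopropyl group on C7 stay in place, as do the two hydrogens on C8. At the saddle point the reacting atoms C7, C9, C8, N5, H1 and N1 form a ring of six atoms.

The products are `[NH2:5][CH2:8][CH2:9]O`, ethanolamine, in which C8 now bears C9 and N5 bears two hydrogens, and `[H]/[N:1]=[CH:7]\C(C)C`, the imine of isobutyraldehyde, in which C7 bears a double bond to N1 and N1 keeps one hydrogen.

Gas phase, electronic energies, barriers from the separated molecules; the geometries come from B3LYP-D3(BJ)/def2-SVP. This step's barrier is 70.3 kcal/mol at M06-2X/def2-TZVP and 72.1 kcal/mol at ωB97M-V/def2-TZVP: it moves by +1.8 kcal/mol. The class's own record, 88 steps computed alike: a median move of +1.9 kcal/mol, eight of ten from +0.4 kcal/mol to +2.6 kcal/mol: this step lies inside that span. For a next step of this class computed alike: add the class's median to the barrier at M06-2X/def2-TZVP and allow for 1.5 kcal/mol: in eight of ten or more of these steps the sum lay that near the barrier at ωB97M-V/def2-TZVP. For this step too the sum came within the allowance: 72.2 kcal/mol, 0.1 kcal/mol from its barrier at ωB97M-V/def2-TZVP; without the median added the miss is 1.8 kcal/mol; this step is itself among the 88 steps counted.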